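We begin at the reactant end of the path, with the two molecules as drawn: `C[c:4]1[cH:3][cH:8]c(=O)o[cH:6]1.C1CC1[C:2]#[CH:9]>>C[C:4]1=[CH:3][C@@H:8]2C(=O)O[C@H:6]1[C:2](C1CC1)=[CH:9]2`. As drawn, from left to right, this step is a Diels-Alder reaction of a 2-pyrone with an alkyne.

The ring of `C[c:4]1[cH:3][cH:8]c(=O)o[cH:6]1` has six atoms. Let us walk round it: C4, which carries the methyl group, then C3, then C8, then the carbonyl carbon, then the ring oxygen, then C6, which closes back onto C4. The carbonyl carbon and the ring oxygen make up the ester group inside the ring. Facing it stands `[CH:9]#[C:2]C1CC1`, a terminal alkyne: C9 bears the hydrogen and C2 bears the cyclopropyl group.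

Reading across the arrow, two bonds form, C8-C9 and C6-C2. So C8 takes the terminal alkyne carbon, and C6 takes the alkyne carbon with the cyclopropyl group. In `C[C:4]1=[CH:3][C@H:8]2[CH:9]=[C:2](C3CC3)[C@@H:6]1OC2=O` a new ring runs through C8, C3, C4, C6, C2 and C9, and the ester group bridges C8 and C6. The drawing on the right also has C3-C4 as a double bond, C8-C3 and C4-C6 as single bonds, and C9-C2 as a double bond where the left side has a triple bond.

Now we fix our terms for the path. What follows is electronic energy at B3LYP-D3(BJ)/def2-SVP in the gas phase wherever nothing else is named, with each barrier counted from the complex of the two partners. Also, bond orders are Wiberg bond orders in the IAO basis. The path runs in one stage.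

Let us keep our eyes on C8-C9 and C6-C2: at 26% of the stretch of the path in which the bonds change the electronic energy at B3LYP-D3(BJ)/def2-SVP in the gas phase is 23.6 kcal/mol above the complex of the two partners, with C8-C9 at 2.36 Å (bond order 0.18), C6-C2 at 2.39 Å (0.17).

Where does the transition state lie? The transition state lies at 41% of the stretch of the path in which the bonds change. And how high is it? The saddle point gives a barrier in electronic energy above the complex of the two partners at B3LYP-D3(BJ)/def2-SVP in the gas phase that comes to 26.4 kcal/mol. Beside it we set a barrier in electronic energy above the complex of the two partners at ωB97M-V/def2-TZVP//B3LYP-D3(BJ)/def2-SVP in the gas phase that comes to 28.2 kcal/mol.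

Which of the two new bonds has come further at that saddle point? C8-C9 and C6-C2 are about equally far along at the transition state. How far have the bond changes come there overall? Judged by how far the bond changes have come at the transition state, 34% on average (under 40% early, over 60% late), the transition state is early; the per cent of the stretch says where it lies on the way, which is another measure.

Now the whole course: do C8-C9 and C6-C2 change together, or one after the other? Along the path C8-C9 and C6-C2 change together. Where does each of them pass the midpoint of its change? C8-C9 reaches half of its change at 52% of the stretch of the path in which the bonds change, and C6-C2 reaches half of its change at 52% of that stretch.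

We return to C8-C9 and C6-C2: at 50% of the stretch of the path in which the bonds change the electronic energy at B3LYP-D3(BJ)/def2-SVP in the gas phase is 25.2 kcal/mol above the complex of the two partners, with C8-C9 at 2.12 Å (bond order 0.47), C6-C2 at 2.13 Å (0.45).

At 50% of that stretch the path is not yet at its end: the energy there lies 56.5 kcal/mol above the minimum at the product end of the path. For the step, the calculation finds a reaction energy of -31.3 kcal/mol in electronic energy between the minima at the two ends of the path at B3LYP-D3(BJ)/def2-SVP in the gas phase.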